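Let us start with the two molecules on the board. `Cl[C:7]#[N+:3][N-:4]c1ccccc1` is a three-atom chain with a chlorine on C7 and a phenyl ring on N4, and N3 sits between those two atoms. `COC(OC)[C:9]#[CH:8]` is a terminal alkyne: C8 bears a hydrogen, and C9 bears the dimethoxymethyl group. The ends of the chain, C7 and N4, have to reach the two alkyne carbons, and N3 makes no new bond on either route. The atoms can pair in two ways, and that gives us our fork.

One route goes by the name substituted carbon at nitrogen: `Cl[C:7]#[N+:3][N-:4]c1ccccc1.COC(OC)[C:9]#[CH:8]>>COC(OC)[c:9]1[n:4](-c2ccccc2)[n:3][c:7](Cl)[cH:8]1`. Here C7-C8 forms and N4-C9 forms. In `COC(OC)[c:9]1[cH:8][c:7](Cl)[n:3][n:4]1-c1ccccc1` the dimethoxymethyl group stands on the ring carbon beside the phenyl-bearing nitrogen, and the hydrogen-bearing C8 lies between C7 and C9.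

The other route goes by the name substituted carbon at carbon: `Cl[C:7]#[N+:3][N-:4]c1ccccc1.COC(OC)[C:9]#[CH:8]>>COC(OC)[c:9]1[c:7](Cl)[n:3][n:4](-c2ccccc2)[cH:8]1`. Here C7-C9 forms and N4-C8 forms. In `COC(OC)[c:9]1[cH:8][n:4](-c2ccccc2)[n:3][c:7]1Cl` the dimethoxymethyl group stands on the ring carbon beside the chlorine-bearing C7, and C8 is bonded to N4. Each route closes a five-membered ring, and the same substituents appear on both products, in different places.

One convention for the board: the bond orders are of Wiberg's kind, in the IAO basis and the charges are IAO charges, at B3LYP-D3(BJ)/def2-SVP. Three questions are now open. How high is the barrier on each path? Do the two barriers lie far enough apart to name one path over the other? And within each path, do the two new bonds grow evenly?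

We walk each path to its saddle point. At each transition state the reacting atoms form a ring of five atoms. The transition state is early in both paths. At the alkyne end we find C8 with a charge of -0.21 e at the transition state of the substituted carbon at nitrogen path and C9 with a charge of -0.04 e. The other pairing has C9 with a charge of -0.06 e at the transition state of the substituted carbon at carbon path and C8 with a charge of -0.20 e.

Now for the energies: energies are given in electronic energy at ωB97M-V/def2-TZVP//B3LYP-D3(BJ)/def2-SVP in the gas phase, unless something else is named, and a barrier is counted from the separated molecules. Placing the two paths side by side, the barrier in electronic energy above the separated molecules at ωB97M-V/def2-TZVP//B3LYP-D3(BJ)/def2-SVP in the gas phase on the substituted carbon at nitrogen path, 2.9 kcal/mol, and that on the substituted carbon at carbon path, 3.6 kcal/mol, are about the same. Stated as a gap, the barrier in electronic energy above the separated molecules at ωB97M-V/def2-TZVP//B3LYP-D3(BJ)/def2-SVP in the gas phase of the substituted carbon at carbon path and that of the substituted carbon at nitrogen path lie 0.7 kcal/mol apart, which counts as about the same. The substituted carbon at nitrogen path and the substituted carbon at carbon path lie too close to name a winner.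

Where do the two products end up? The reaction energy in electronic energy between the separate, relaxed molecules of the two sides at ωB97M-V/def2-TZVP//B3LYP-D3(BJ)/def2-SVP in the gas phase on the substituted carbon at nitrogen path, -118.6 kcal/mol, and that on the substituted carbon at carbon path, -119.0 kcal/mol, are about the same.

How do the two saddle points compare in the way the new bonds grow? The two paths are about the same in the mean share of their change in bond order that the two forming bonds have made, the charge on C7 and the charge on N4, all at the transition state. That leaves the balance between the two new bonds on each path. The synchronicity at the transition state of the substituted carbon at carbon path, 0.90, is larger than that at the transition state of the substituted carbon at nitrogen path, 0.79. Taking the bonds one by one, at the transition state of the substituted carbon at carbon path, C7-C9 and N4-C8 are about equally far along.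

These two saddle points also carry a second pair of barriers: the barrier in electronic energy above the separated molecules at B3LYP-D3(BJ)/def2-SVP in the gas phase on the substituted carbon at nitrogen path, -1.3 kcal/mol, and that on the substituted carbon at carbon path, -0.6 kcal/mol, are about the same.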